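Let us start with what is drawn on the board, `Fc1cc(F)cc([C@H:7]([O:6][CH:4]=[CH2:2])[CH:3]=[CH2:1])c1`. C7 carries three things: the difluorophenyl ring, the oxygen O6 and the vinyl group that begins at C3. O6 in turn bears the second vinyl group, C4 and C2. The two free methylene ends are C1 and C2. In the product, `Fc1cc(F)cc(/[CH:7]=[CH:3]/[CH2:1][CH2:2][CH:4]=[O:6])c1`, C2-C1 forms and O6-C7 breaks. C4-O6 rises to a double bond, and so does C7-C3. C2-C4 drops to a single bond, and C3-C1 does likewise. At the transition state the reacting atoms form a ring of six atoms, in the boat shape.

What would one say from the structures alone? The forecaster reasoned that the cleavage at C7 should run somewhat ahead of the carbon-carbon bond making. It thought the aryl ring should take up the character that would develop at C7, and that this should ease the climb relative to an unsubstituted parent. The forecaster argued that the two fluorines would take back part of that help. The forecaster assumed that the boat arrangement would then add a penalty over a chair. For the reaction energy, the forecaster expected the usual gain from trading the bonds for an aldehyde and a new carbon-carbon bond, and it reasoned that conjugation of the new alkene with the aryl ring should add to that gain.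

Now we need a convention: unless something else is named, an energy here is an electronic energy at ωB97M-V/def2-TZVP on geometries from B3LYP-D3(BJ)/def2-SVP in the gas phase, and a barrier is counted from the reactant at its lowest located minimum. For this saddle point the calculation gives a 35.9 kcal/mol barrier in electronic energy above the reactant at its lowest located minimum at ωB97M-V/def2-TZVP//B3LYP-D3(BJ)/def2-SVP in the gas phase. On the climb itself, the blind forecast of 30.0 kcal/mol for the barrier in electronic energy above the reactant at its lowest located minimum at ωB97M-V/def2-TZVP//B3LYP-D3(BJ)/def2-SVP in the gas phase lies 5.9 kcal/mol under the calculated value.

The same saddle point can be quoted in other kinds of energy, so we walk along them. With vibrations included, going from electronic energy to electronic energy with zero-point energy at B3LYP-D3(BJ)/def2-SVP in the gas phase lowers the barrier, counted from the reactant at its lowest located minimum, by 1.6 kcal/mol. One step on, going from electronic energy to enthalpy at B3LYP-D3(BJ)/def2-SVP in the gas phase lowers the barrier, counted from the reactant at its lowest located minimum, by 1.8 kcal/mol. Next, going from electronic energy to free energy (harmonic, 1 atm) at B3LYP-D3(BJ)/def2-SVP in the gas phase lowers the barrier, counted from the reactant at its lowest located minimum, by 1.7 kcal/mol. The treatment after Grimme lets the entropy of each vibration lie between that of a harmonic oscillator and that of a free rotor, the softer the vibration the closer to the rotor, while zero-point energy and enthalpy stay harmonic. With it we write down a 34.3 kcal/mol barrier in free energy (low modes after Grimme, 1 M) above the reactant at its lowest located minimum at ωB97M-V/def2-TZVP//B3LYP-D3(BJ)/def2-SVP in the gas phase.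

Then there is the starting point of the count. Counting from the other zero, we find a 34.8 kcal/mol barrier in electronic energy above the minimum at the reactant end of the path at ωB97M-V/def2-TZVP//B3LYP-D3(BJ)/def2-SVP in the gas phase.

What remains is the balance between the two sides: the blind forecast of -23.0 kcal/mol for the reaction energy in electronic energy between the separate, relaxed molecules of the two sides at ωB97M-V/def2-TZVP//B3LYP-D3(BJ)/def2-SVP in the gas phase lies 3.1 kcal/mol under the calculated value.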